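Note to self: start from the groups on the drawing, `CO[C:5]1=[CH:7][C:6](=O)[C@@H:3]1CC#N>>CO/[C:5]([CH:7]=[C:6]=O)=[CH:3]/CC#N`. C5 carries a methoxy group through its oxygen, C3 carries one hydrogen and a cyanomethyl arm, C7 carries one hydrogen, and C6 carries the carbonyl oxygen. The step drawn here, read from left to right, is an electrocyclic ring opening of a cyclobutenone to a vinylketene.

The reactant has a four-membered all-carbon ring. The ring atoms in turn are C5, C7, C6 and C3, with C3 bonded back to C5. C5 and C7 share the one carbon-carbon double bond of the ring, C6 is the carbonyl carbon, and C3 is the one saturated ring atom and the stereocentre of the molecule. The arm on C3 is a methylene group with the cyano group on its far end.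

One molecule goes in and one comes out, with the same atoms. C6-C3 breaks, so the ring opens; this is the one connection lost, and no new connection between atoms appears. C7-C5 drops to a single bond. C5-C3 rises to a double bond. C6-C7 rises to a double bond. The methoxy group, the cyanomethyl arm and the carbon-oxygen double bond at C6 are drawn the same on both sides, and no hydrogen moves.

New in the product is an open chain ending in a ketene: C6 now bears two double bonds, one to C7 and one to oxygen. C3 now bears a double bond to C5 and is a stereocentre no longer, and the methoxy group on C5 now sits on that alkene.

B3LYP-D3(BJ)/def2-SVP, gas phase, for energies, geometries and harmonic frequencies alike; in this class one molecule passes through the saddle point, and both barriers count from the reactant at its lowest located minimum. Added here is the change in zero-point energy, the energy that a molecule's vibrations keep even at absolute zero. 27.2 kcal/mol in electronic energy, 25.4 kcal/mol with zero-point energy: a correction of -1.8 kcal/mol. Four in five of 606 counted reactions of the class show a correction from -1.9 kcal/mol to -1.5 kcal/mol, median -1.7 kcal/mol. What to try on a further reaction of the class: take off 1.7 kcal/mol, allow a margin of 0.2 kcal/mol; at least four cases in five stayed inside that. Here: 25.5 kcal/mol with the median correction, 25.4 kcal/mol by the calculation: 0.1 kcal/mol apart, inside the margin.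

How often such an estimate holds was counted on some computed cases of the class; for further cases it may hold less often.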